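`C[C:6]([CH3:9])=[CH:5][CH-:4][N+:8]#[C:10]c1cccc(C(F)(F)F)c1`

H9-C10 has to be made and H9-C9 has to be broken in the step `C[C:6]([CH3:9])=[CH:5][CH-:4][N+:8]#[C:10]c1cccc(C(F)(F)F)c1>>C[C:6](=[CH2:9])/[CH:5]=[CH:4]\[N:8]=[CH:10]\c1cccc(C(F)(F)F)c1`. The step drawn here, read from left to right, is a [1,6] shift of hydrogen from a methyl group, cis to the dipole on the far carbon of the vinyl group, to the nitrile carbon of a C-vinyl nitrile ylide, giving a 2-azatriene.

In the reactant, H9 is bonded to C9, one of the two methyl carbons on C6. C6 is joined by a double bond to C5, and C5 is joined to C4, which carries the formal negative charge. C4 is bonded to N8, which carries the formal positive charge and is joined by a triple bond to C10. C10 bears the aryl ring with its trifluoromethyl group. That ring and the second methyl group on C6 are drawn alike on both sides of the reaction.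

In the product, the former H9 is bonded to C10, C9 is a methylene end, and the formal charges are gone. Reading the two drawings side by side, C9-C6 rises to a double bond, C6-C5 drops to a single bond, C5-C4 rises to a double bond, and N8-C10 drops to a double bond. H9 travels between the two ends of the chain C9, C6, C5, C4, N8, C10.

The atom to watch is H9, with C9 on one side and C10 on the other. Energies and bond orders now come in. Here the level is B3LYP-D3(BJ)/def2-SVP in the gas phase, energies are told in electronic energy and a barrier is measured from the minimum at the reactant end of the path, save where something else is named. The charges are IAO charges and the bond orders are of Wiberg's kind, in the IAO basis. What lengths and bond orders do H9-C10 and H9-C9 show at the opening of the stretch? 2% of the way along the stretch of the path in which the bonds change, the electronic energy at B3LYP-D3(BJ)/def2-SVP in the gas phase lies 4.2 kcal/mol above the minimum at the reactant end of the path; H9-C10 measures 2.09 Å (bond order 0.05), H9-C9 measures 1.11 Å (0.89).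

Where on the way from C9 to C10 does the transition state lie? 60% of the stretch of the path in which the bonds change lies before the transition state.

How high does it stand? The calculation finds a barrier that comes to 10.2 kcal/mol above the minimum at the reactant end of the path, in electronic energy at B3LYP-D3(BJ)/def2-SVP in the gas phase. Beside it stands a barrier that comes to 13.6 kcal/mol above the minimum at the reactant end of the path, in electronic energy at ωB97M-V/def2-TZVP//B3LYP-D3(BJ)/def2-SVP in the gas phase.

How far along is the change in bond order, taken over H9-C9 and H9-C10, at the transition state? At the transition state the two forming and breaking bonds stand, on average, at 42% of their change in bond order; under 40% counts as early and over 60% as late, so it is central; the per cent of the stretch measures something else, the place on the way. The path has a single stage.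

Beyond the transition state, the atoms to look at are again C9 and C10. What do their distances to H9 come to? 76% of the way along the stretch of the path in which the bonds change, the electronic energy at B3LYP-D3(BJ)/def2-SVP in the gas phase lies 2.3 kcal/mol above the minimum at the reactant end of the path; H9-C10 measures 1.15 Å (bond order 0.75), H9-C9 measures 1.64 Å (0.17). The path goes on beyond the point at 76% of that stretch: the energy there is still 21.2 kcal/mol above the minimum at the product end of the path. The step as drawn has a reaction energy of -18.9 kcal/mol between the minima at the two ends of the path, in electronic energy at B3LYP-D3(BJ)/def2-SVP in the gas phase.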